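`Fc1c(F)c(F)[c:2]([CH-:3][O:7][CH2:9][CH:1]=[CH2:6])c(F)c1F`

The forecaster pictured one concerted sigmatropic shift, with the carbanion at C3 attacking the terminal alkene carbon C6 and C9-O7 breaking in the same motion.

First, what is drawn. The reactant is `[CH2:6]=[CH:1][CH2:9][O:7][CH-:3][c:2]1c(F)c(F)c(F)c(F)c1F`. C3 carries one hydrogen and the formal negative charge, and it is bonded to C2 of the pentafluorophenyl ring and to O7. O7 is joined to the allyl chain, which runs C9, C1, C6, with the double bond between C1 and C6. The product is `[CH2:9]=[CH:1][CH2:6][C@@H:3]([O-:7])[c:2]1c(F)c(F)c(F)c(F)c1F`. Here C3 is bonded to C6, and the formal negative charge sits on O7. Going from one structure to the other, C6-C3 forms and C9-O7 breaks. C1-C9 rises to a double bond, and C6-C1 drops to a single bond.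

The forecaster reasoned that the pentafluorophenyl ring would make this carbanion much more stable than an ordinary benzylic anion. It reasoned too that such a delocalized nucleophile would need pulling out of conjugation with the ring before bonding to C6 became effective. The forecaster concluded that the transition state would be central, near the middle of the path. It expected the forming C6-C3 bond to have come some way by then and C9-O7 to be stretched past its normal length. The forecaster argued that the strong stabilization would push the barrier upward among anionic rearrangements of this sort. The forecaster guessed one figure for the barrier and one each for the C6-C3 and C9-O7 distances.

Now the computed path, and for all of it the level is ωB97M-V/def2-TZVP//B3LYP-D3(BJ)/def2-SVP in the gas phase and the energies are given in electronic energy, unless something else is named; a barrier is counted from the minimum at the reactant end of the path. Across the whole step the calculation has a reaction energy of -18.7 kcal/mol in electronic energy between the minima at the two ends of the path at ωB97M-V/def2-TZVP//B3LYP-D3(BJ)/def2-SVP in the gas phase. The climb to the saddle point comes out as a barrier in electronic energy above the minimum at the reactant end of the path at ωB97M-V/def2-TZVP//B3LYP-D3(BJ)/def2-SVP in the gas phase that comes to 13.6 kcal/mol. The blind forecast of 20.0 kcal/mol for the barrier in electronic energy above the minimum at the reactant end of the path at ωB97M-V/def2-TZVP//B3LYP-D3(BJ)/def2-SVP in the gas phase lies 6.4 kcal/mol over the calculated value.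

Next, the carbon-oxygen bond that has to go. The optimised reactant has C9-O7 measuring 1.42 Å at the reactant end of the path. On reaching the saddle point the structure has C9-O7 measuring 1.80 Å at the transition state. The forecast of 1.95 Å for C9-O7 is 0.15 Å longer than the calculated value and counts as a hit.

Then the new carbon-carbon bond, taken from its finished form. The path ends with C6-C3 measuring 1.57 Å at the product end of the path. Back at the saddle point, the same pair of carbons shows C6-C3 measuring 2.90 Å at the transition state. The forecast of 2.15 Å for C6-C3 is 0.75 Å shorter than the calculated value.

For the bonding itself, by bond order is meant the Wiberg bond order in the IAO basis, by charge the IAO charge, at B3LYP-D3(BJ)/def2-SVP. At the saddle point the calculation finds a C6-C3 bond order of 0.11 at the transition state and a C9-O7 bond order of 0.56. Along the allyl chain the same structure carries a C1-C9 bond order of 1.24 and a C6-C1 bond order of 1.69. Between C3 and the ring carbon C2 there is a C3-C2 bond order of 1.29.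

Three atoms are worth following in charge between the two points. For the carbanion carbon the path goes from a charge of -0.18 e on C3 at the reactant end of the path to a charge of -0.05 e on C3 at the transition state. For the oxygen it runs from a charge of -0.38 e on O7 at the reactant end of the path to a charge of -0.42 e on O7 at the transition state. For the allyl carbon bonded to that oxygen it runs from a charge of -0.03 e on C9 at the reactant end of the path to a charge of -0.17 e on C9 at the transition state.

Last question: where on the path does the saddle point stand? Counted as progress, C6-C3 has covered 12% of the way to its product bond order, and C9-O7 has covered 42% of the way to its product bond order. Setting the pair side by side, C9-O7 is further along than C6-C3 at the transition state. As one figure for the step, on average the two forming and breaking bonds stand at 27% of their change in bond order at the transition state. The blind forecast that the transition state would be central does not hold: the saddle point is early.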